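The question is what number to quote as the barrier of this step, and how that number moves when the level of theory is changed on fixed geometries.

The structures as drawn are `COC(=O)[C:1]1=[C:8](C=O)[C@@H:5]2CC[C@H:9]1[C:2]2=[O:6]>>COC(=O)[C:1]1=[CH:9]CC[CH:5]=[C:8]1C=O.[C-:2]#[O+:6]`. In the reactant, the ketone carbon C2 is a one-atom bridge between C5 and C9. C1 bears the ester group, C8 bears the formyl group, and these two carbons share a double bond. C8 is bonded to C5 and C1 is bonded to C9, so each end of that double bond stands next to a carbon holding the bridge. Two methylene groups form a second link between C5 and C9.

The step drawn here, read from left to right, is a cheletropic loss of carbon monoxide from a cyclic ketone to a diene.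

Reading the labels across the arrow, C5-C2 breaks and C9-C2 breaks, and C2 leaves with O6 as carbon monoxide, where C2-O6 is drawn as a triple bond. C5-C8 rises to a double bond, C1-C9 rises to a double bond, and C8-C1 drops to a single bond. The organic product is a single six-membered ring with the ester and formyl groups on neighbouring carbons.

How high is the saddle point between these two ends? Does its height depend on the level used? And where do the products lie relative to the reactant?

For the energies, the level is ωB97M-V/def2-TZVP//B3LYP-D3(BJ)/def2-SVP in the gas phase and the energies are given in electronic energy, unless something else is named; a barrier is counted from the reactant at its lowest located minimum. To leave the reactant, the molecule has to cross a 36.6 kcal/mol barrier in electronic energy above the reactant at its lowest located minimum at ωB97M-V/def2-TZVP//B3LYP-D3(BJ)/def2-SVP in the gas phase.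

That is one number for one saddle point. A further question is what other levels make of the same structures. Side by side, the barrier in electronic energy above the reactant at its lowest located minimum in the gas phase, always with the saddle point and the minima on both sides as optimised at B3LYP-D3(BJ)/def2-SVP, comes to 33.5 kcal/mol at B3LYP-D3(BJ)/def2-SVP, 33.1 kcal/mol at B3LYP/6-31G(d), 34.5 kcal/mol at M06-2X/6-31G(d), 39.2 kcal/mol at ωB97X-D/6-311+G(d,p) and 36.6 kcal/mol at ωB97M-V/def2-TZVP.

Each entry can also be read as a shift from the level that supplied the geometries. Taking the levels one at a time, set against B3LYP-D3(BJ)/def2-SVP, B3LYP/6-31G(d)//B3LYP-D3(BJ)/def2-SVP moves the barrier, counted from the reactant at its lowest located minimum, by 0.5 kcal/mol, which counts as about the same, both in electronic energy in the gas phase. Next, set against B3LYP-D3(BJ)/def2-SVP, M06-2X/6-31G(d)//B3LYP-D3(BJ)/def2-SVP moves the barrier, counted from the reactant at its lowest located minimum, by 1.0 kcal/mol, which counts as about the same, both in electronic energy in the gas phase. Finally, set against B3LYP-D3(BJ)/def2-SVP, ωB97X-D/6-311+G(d,p)//B3LYP-D3(BJ)/def2-SVP raises the barrier, counted from the reactant at its lowest located minimum, by 5.7 kcal/mol, both in electronic energy in the gas phase.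

Where does the step lead? The step has a reaction energy of 8.7 kcal/mol in electronic energy between the minima at the two ends of the path at B3LYP-D3(BJ)/def2-SVP in the gas phase. The path shows a reaction energy of 5.7 kcal/mol in electronic energy between the minima at the two ends of the path at ωB97M-V/def2-TZVP//B3LYP-D3(BJ)/def2-SVP in the gas phase.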